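I start with the bonds in `CO[C:4]([CH:6]=[CH2:8])=[CH2:2].N#Cc1cccc([CH:7]=[O:3])c1>>CO[C:4]1=[CH:6][CH2:8][O:3][C@@H:7](c2cccc(C#N)c2)[CH2:2]1`. C2-C7 has to form. C8-O3 has to form. Those are the two new bonds, and I commit to them. Then I walk through the rest of the drawing. C7-O3 drops to a single bond. C2-C4 drops to a single bond. C6-C8 drops to a single bond. C4-C6 rises to a double bond. I trace the ring in the product: C2, C7, O3, C8, C6, C4, and back to C2. That makes six atoms, with O3 as the one atom in the ring that is not carbon.

What I just read was the methoxy member, `[CH2:8]=[CH:6][C:4](=[CH2:2])OC`, with the aldehyde `N#Cc1cccc([CH:7]=[O:3])c1`. The aldehyde stays the same throughout. C7 carries the same ring with its cyano group every time. Only the group on C4 differs. The other dienes are the formyl member `C=CC(=C)C=O`, the methyl member `C=CC(=C)C`, the acetyl member `C=CC(=C)C(C)=O`, the fluoro member `C=CC(=C)F` and the trifluoromethyl member `C=CC(=C)C(F)(F)F`.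

Where does that group sit? C4 is bonded to C2 and to C6. So it stands next to C2, which takes a new bond, and two bonds from C8, which takes the other. I sort the groups by the atom that joins them to C4. That atom is oxygen in the methoxy member and fluorine in the fluoro member. It is carbon in the other four. Among those four, the formyl and acetyl groups have a carbon-oxygen double bond right beside C4.

How high is the climb for each member? And what else differs from member to member along with it? I will take one quantity at a time.

I need energies now. The level is ωB97M-V/def2-TZVP//B3LYP-D3(BJ)/def2-SVP in the gas phase, the energies are given in electronic energy and a barrier is counted from the separated molecules, unless something else is named. I go through the members in pairs. The barrier in electronic energy above the separated molecules at ωB97M-V/def2-TZVP//B3LYP-D3(BJ)/def2-SVP in the gas phase for the methoxy member, 20.3 kcal/mol, is lower than that for the formyl member, 21.8 kcal/mol. For the next pair, the barrier in electronic energy above the separated molecules at ωB97M-V/def2-TZVP//B3LYP-D3(BJ)/def2-SVP in the gas phase for the methyl member, 22.0 kcal/mol, is higher than that for the acetyl member, 19.0 kcal/mol. For the remaining pair, the barrier in electronic energy above the separated molecules at ωB97M-V/def2-TZVP//B3LYP-D3(BJ)/def2-SVP in the gas phase for the fluoro member, 22.8 kcal/mol, and that for the trifluoromethyl member, 23.3 kcal/mol, are about the same. The series covers a range of 4.3 kcal/mol between the lowest and the highest value of the barrier in electronic energy above the separated molecules at ωB97M-V/def2-TZVP//B3LYP-D3(BJ)/def2-SVP in the gas phase in the series.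

Now I look at the saddle points. Where on the path do they stand? The transition state is central in all six members.

Next question: how far has the new carbon-carbon bond come? By bond order is meant the Wiberg bond order in the IAO basis, at B3LYP-D3(BJ)/def2-SVP. In rising order of the share of its change in bond order that C2-C7 has made at the transition state: the trifluoromethyl member, 43%, and the acetyl member, 44%, and the formyl member, 44%, and the methyl member, 45%, and the fluoro member, 47%, about the same; the methoxy member, 53%.

I stay with the methoxy member and turn to the carbon-oxygen bond that forms. There, C8-O3 stands at 36% of its change in bond order at the transition state of the methoxy member. At the transition state of the methoxy member, C8-O3 is less advanced than C2-C7. I put the trifluoromethyl member beside it. C8-O3 stands at 43% of its change in bond order at the transition state of the trifluoromethyl member, and at the transition state of the trifluoromethyl member, C8-O3 and C2-C7 are about equally far along.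

My final quantity is a plain distance, the one between C8 and O3. The optimised structures have C8-O3 measuring 2.05 Å at the transition state of the methoxy member, C8-O3 measuring 1.97 Å at the transition state of the formyl member and C8-O3 measuring 2.00 Å at the transition state of the methyl member. Beside them stand C8-O3 measuring 1.96 Å at the transition state of the acetyl member, C8-O3 measuring 1.98 Å at the transition state of the fluoro member and C8-O3 measuring 1.93 Å at the transition state of the trifluoromethyl member.

Does the C8-O3 distance at the transition state go along with the barrier?

Among the six members, in six of the eight pairs that differ in both, the lower barrier in electronic energy above the separated molecules at ωB97M-V/def2-TZVP//B3LYP-D3(BJ)/def2-SVP in the gas phase goes with the longer C8-O3 distance at the transition state, in the other two with the shorter; in three further pairs the barrier differs though that distance does not.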